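In the reaction `C[C:5]1=[C:8](c2ccc(Cl)cc2)[C@H:9]2CC[C@@H:2]1[C:4]2=[O:6]>>C[C:5]1=[CH:2]CC[CH:9]=[C:8]1c1ccc(Cl)cc1.[C-:4]#[O+:6]`, C5 carries a methyl group and C8, its partner in the carbon-carbon double bond, carries a para-chlorophenyl group. C9 stands next to C8 and C2 stands next to C5; each of these two bridgehead carbons bears one hydrogen and one methylene group. The carbonyl carbon C4 is bonded to C9, to C2 and to its oxygen O6, so it forms a one-carbon bridge across the skeleton. Another bridge between C9 and C2 is the pair of methylene groups, and a further one is the unit of C8 and C5 with its double bond. C2, C5, C8, C9 and the two methylene carbons make up a six-membered ring; C4 closes two five-membered rings with these atoms, one through C5 and C8, the other through the methylene groups. On the right stand two species: a six-membered ring with two carbon-carbon double bonds, and carbon monoxide, drawn with a triple bond, a negative formal charge on C4 and a positive one on O6. Comparing the two sides gives the changes. C9-C4 breaks and C2-C4 breaks, so the bridge leaves as one unit with its oxygen. No new bond joins atoms that were apart on the left. C9-C8 rises to a double bond and C5-C2 rises to a double bond, while C8-C5 drops to a single bond. The two double bonds of the ring are linked through C8-C5, so the product is a conjugated diene, with the methyl group on C5 and the para-chlorophenyl group on C8. C4-O6, a double bond on the left, is a triple bond on the right. The methylene groups keep their bonds on both sides.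

Energies are electronic, at B3LYP-D3(BJ)/def2-SVP; the barrier is counted from the minimum at the reactant end of the path; each number in a solvent rests on single points at the gas-phase geometries and is set against the gas phase; 0.5 kcal/mol or less counts as about the same. The calculation gives the step a barrier of 37.6 kcal/mol in the gas phase. In acetonitrile the conductor-like model raises the barrier by 2.3 kcal/mol and SMD raises it by 3.4 kcal/mol. In toluene the conductor-like model raises the barrier by 1.3 kcal/mol and SMD raises it by 2.4 kcal/mol. In the conductor-like model the barrier comes out 1.0 kcal/mol higher in acetonitrile than in toluene. Charges are IAO charges. The labelled atoms are, as drawn, the ring carbons C2, C5, C8 and C9, the carbonyl carbon C4 and its oxygen O6; at them C9-C4 and C2-C4 break, C9-C8 and C5-C2 rise to double bonds, C8-C5 drops to a single bond, and C4-O6 passes from a double to a triple bond. At the transition state the labelled atoms bear 0.44 e less charge, signs aside, than at the reactant end of the path. Take the 7,221 steps computed alike whose labelled atoms bear over 0.10 e less charge, signs aside, at the transition state: in every 100 of them acetonitrile in the conductor-like model lowers the barrier in 31, leaves it about the same in 37 and raises it in 32; this step is among the 32 with the higher barrier; in SMD acetonitrile raises this step's barrier.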